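The azide `COC[N:2]=[N+:4]=[N-:1]` carries a methoxymethyl group on N2, the nitrogen at one end of its three-nitrogen chain; N4 stands in the middle and N1 at the free terminus. The alkene `C[C:8](C1OCCO1)=[CH2:5]` has two different ends. C5 is a bare methylene, whereas C8 bears a methyl group and a dioxolane ring, attached through the ring carbon between the two oxygens.

Each end of the azide can meet either end of the alkene, and this gives a fork with two named paths. On the substituted carbon at terminal nitrogen path, N2-C5 and N1-C8 form, as drawn in `COC[N:2]=[N+:4]=[N-:1].C[C:8](C1OCCO1)=[CH2:5]>>COC[N:2]1[N:4]=[N:1][C@:8](C)(C2OCCO2)[CH2:5]1`, and the product is `COC[N:2]1[CH2:5][C@@:8](C)(C2OCCO2)[N:1]=[N:4]1`. On the substituted carbon at substituted nitrogen path, the pairing is exchanged: N2-C8 and N1-C5 form, as drawn in `COC[N:2]=[N+:4]=[N-:1].C[C:8](C1OCCO1)=[CH2:5]>>COC[N:2]1[N:4]=[N:1][CH2:5][C@@:8]1(C)C1OCCO1`, and the product is `COC[N:2]1[N:4]=[N:1][CH2:5][C@@:8]1(C)C1OCCO1`. Each product holds a five-membered ring of three nitrogens and two carbons. On either path, C5-C8 drops to a single bond and N2-N4 drops to a single bond. C8 ends up next to N1 in one product and next to N2 in the other.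

From these structures the forecaster reasoned that the alkene would be neutral to mildly electron-rich. It reasoned that the alkene's filled orbital would interact mainly with the azide's empty orbital, which it mistakenly pictured as concentrated on N2; in an azide that orbital is larger on the terminal nitrogen, N1. The forecaster thought that a developing positive charge would sit best on C8, with its methyl group and acetal oxygens, though it was probably wrong to count on those oxygens, which lie beyond a saturated carbon and withdraw electrons inductively. It reasoned that N1 would then attack the exposed methylene C5 and that C8 would carry that charge. The forecaster expected that the substituted carbon at substituted nitrogen path would have the lower barrier.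

Unless something else is named, barriers are counted from the separated molecules and given in electronic energy, in the gas phase, at ωB97M-V/def2-TZVP//B3LYP-D3(BJ)/def2-SVP. The blind forecast that the substituted carbon at substituted nitrogen path would have the lower barrier does not hold: the barrier in electronic energy above the separated molecules at ωB97M-V/def2-TZVP//B3LYP-D3(BJ)/def2-SVP in the gas phase on the substituted carbon at terminal nitrogen path, 18.6 kcal/mol, and that on the substituted carbon at substituted nitrogen path, 19.0 kcal/mol, are about the same.

Expressed as a gap, the barrier in electronic energy above the separated molecules at ωB97M-V/def2-TZVP//B3LYP-D3(BJ)/def2-SVP in the gas phase of the substituted carbon at substituted nitrogen path and that of the substituted carbon at terminal nitrogen path lie 0.4 kcal/mol apart, which counts as about the same. The substituted carbon at terminal nitrogen path and the substituted carbon at substituted nitrogen path lie too close to name a winner.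

What, then, do the two saddle points look like? On both paths the reacting atoms form a ring of five atoms there. The optimised structures have 2.15 Å for N2-C5 and 2.18 Å for N1-C8 at the transition state of the substituted carbon at terminal nitrogen path, and 2.17 Å for N2-C8 and 2.08 Å for N1-C5 at the transition state of the substituted carbon at substituted nitrogen path. Within that second pairing, N1-C5 at the transition state of the substituted carbon at substituted nitrogen path, 2.08 Å, is shorter than N2-C8, 2.17 Å.

The next question is how far the new bonds have come. By bond order is meant the Wiberg bond order in the IAO basis, at B3LYP-D3(BJ)/def2-SVP. Set side by side, the mean share of their change in bond order that the two forming bonds have made at the transition state of the substituted carbon at terminal nitrogen path, 33%, and that at the transition state of the substituted carbon at substituted nitrogen path, 36%, are about the same. As for how evenly the two new bonds form, the synchronicity at the transition state of the substituted carbon at terminal nitrogen path, 0.99, is larger than that at the transition state of the substituted carbon at substituted nitrogen path, 0.88. The transition state is early in both paths.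

Two further comparisons remain, one at the far end of each path and one on the barriers themselves. For the two ring products, the reaction energy in electronic energy between the separate, relaxed molecules of the two sides at ωB97M-V/def2-TZVP//B3LYP-D3(BJ)/def2-SVP in the gas phase on the substituted carbon at terminal nitrogen path, -36.3 kcal/mol, is lower than that on the substituted carbon at substituted nitrogen path, -34.9 kcal/mol. For a second pair of barriers, the barrier in electronic energy above the separated molecules at B3LYP-D3(BJ)/def2-SVP in the gas phase on the substituted carbon at terminal nitrogen path, 11.7 kcal/mol, and that on the substituted carbon at substituted nitrogen path, 11.6 kcal/mol, are about the same.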